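Exam question: follow the step `C[C:2]#[N+:9][CH2-:4].CCO[C:6](C)=[CH2:8]>>CCO[C@@:6]1(C)[C:2](C)=[N:9][CH2:4][CH2:8]1` from its reactant end to its product end, and say where the transition state lies and in what order the new bonds change.

Answer: the structures come first. In `[CH2-:4][N+:9]#[C:2]C`, C2 carries a methyl group and is joined by a triple bond to N9, which bears a formal positive charge. N9 is also bonded to C4, a methylene carbon with a formal negative charge. C2, N9 and C4 thus make up a chain of three atoms with N9 at its centre. In `[CH2:8]=[C:6](C)OCC`, C6 carries a methyl group and an ethoxy group, and a double bond joins it to C8, a terminal methylene carbon. Both substituents of this partner therefore stand on the same carbon.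

Comparing the two sides of the arrow, C2 is now bonded to C6, and C4 to C8. Two bonds form, C2-C6 and C4-C8, and C6-C8 drops to a single bond. The product `CCO[C@:6]1(C)[CH2:8][CH2:4][N:9]=[C:2]1C` holds a five-membered ring with one nitrogen atom in it, and it carries no formal charges. In that ring, C6 keeps its methyl and ethoxy groups, C2 keeps its methyl group and has a double bond to N9, and C4 and C8 are neighbouring methylene carbons.

The step drawn here, read from left to right, is a 1,3-dipolar cycloaddition of a nitrile ylide to an alkene.

The drawings leave the course of the path open, and for that we turn to the calculation. Energies are given in electronic energy at B3LYP-D3(BJ)/def2-SVP in the gas phase, unless something else is named, and a barrier is counted from the complex of the two partners. The bond orders are of Wiberg's kind, in the IAO basis and the charges are IAO charges.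

The atoms to watch are C2 and C6, with C4 and C8 beside them: at 26% of the stretch of the path in which the bonds change the electronic energy at B3LYP-D3(BJ)/def2-SVP in the gas phase is 14.9 kcal/mol above the complex of the two partners, with C2-C6 at 2.43 Å (bond order 0.16), C4-C8 at 2.61 Å (0.16).

Where does the transition state lie? The transition state comes at 34% of the stretch of the path in which the bonds change.

How high does the energy stand at that point? The calculation gives a 15.7 kcal/mol barrier in electronic energy above the complex of the two partners at B3LYP-D3(BJ)/def2-SVP in the gas phase. Beside it stands a 16.5 kcal/mol barrier in electronic energy above the complex of the two partners at ωB97M-V/def2-TZVP//B3LYP-D3(BJ)/def2-SVP in the gas phase.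

How far have the forming bonds moved by that point, as measured by their bond orders? The two forming bonds have made 26% of their change in bond order at the transition state, on average: by that measure (under 40% early, over 60% late) it is early; where it lies on the way, in per cent of the stretch, is another measure.

Which of the two new bonds has come further there? C4-C8 and C2-C6 are about equally far along at the transition state.

Do the two bonds change one after the other along the path, or side by side? Along the path C4-C8 and C2-C6 change together.

At which points of the stretch does each bond reach the midpoint of its change? C2-C6 reaches half of its change at 52% of the stretch of the path in which the bonds change, and C4-C8 reaches half of its change at 50% of that stretch. Along the path the bonds change in one stage.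

The atoms to watch are again C2 and C6, with C4 and C8 beside them: at 73% of the stretch of the path in which the bonds change the electronic energy at B3LYP-D3(BJ)/def2-SVP in the gas phase is 11.8 kcal/mol below the complex of the two partners, with C2-C6 at 1.96 Å (bond order 0.71), C4-C8 at 1.99 Å (0.82).

At 73% of that stretch the path is not yet at its end: the energy there lies 46.5 kcal/mol above the minimum at the product end of the path. The step has a reaction energy of -58.3 kcal/mol in electronic energy between the minima at the two ends of the path at B3LYP-D3(BJ)/def2-SVP in the gas phase. This step's reaction energy is better taken from ωB97M-V/def2-TZVP, which on the same geometries gives -67.7 kcal/mol.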